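`[Cl:7][C:5][Cl:8].CC(C)(C(F)(F)F)[C:6]#[CH:1]>>CC(C)(C(F)(F)F)[C:6]1=[CH:1][C:5]1([Cl:7])[Cl:8]`

`[Cl:7][C:5][Cl:8].CC(C)(c1ccc(Cl)cc1)[C:6]#[CH:1]>>CC(C)(c1ccc(Cl)cc1)[C:6]1=[CH:1][C:5]1([Cl:7])[Cl:8]`

Taken from left to right as drawn, each of the two reactions is an addition of a singlet carbene to an alkyne (a cyclopropene forms).

One group separates the two structures: the trifluoromethyl member carries a trifluoromethyl group where the 4-chlorophenyl member carries a 4-chlorophenyl ring. On the left-hand side of each reaction stand two separate molecules. One is the carbene, whose carbon C5 holds the two chlorine atoms Cl7 and Cl8 and nothing else. The other is a terminal alkyne: C1 bears the hydrogen, and C6 is joined to a carbon that bears two methyl groups and the varied group.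

On the right-hand side of each reaction stands one molecule, a cyclopropene with a three-membered ring. C1, C5 and C6 are the ring atoms. For both members the right-hand side has two bonds that the left-hand side lacks, C5-C1 and C5-C6. The triple bond between C1 and C6 on the left-hand side is a double bond on the right-hand side. As drawn, no bond between two atoms is gone.

The varied group sits on none of C1, C5 and C6. On the left-hand side it is attached to the carbon bonded to the alkyne atom C6, and on the right-hand side to the carbon bonded to the ring atom C6, with that one carbon between the group and C6 on both sides. In the trifluoromethyl member the group is joined through the carbon that holds its three fluorine atoms. In the 4-chlorophenyl member it is joined through the ring carbon opposite the one that holds its chlorine.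

Reactants and products keep their gas-phase structures, and the solvent model is applied to these in a single-point calculation; what is compared throughout is the electronic reaction energy at B3LYP-D3(BJ)/def2-SVP; a reaction energy is, for both members, the difference between the separate, relaxed molecules of the two sides, left-hand side subtracted from right-hand side; a difference of 1.0 kcal/mol or less is too close to call; above that, the lower reaction energy is the more negative or less positive one.

The reaction energies in the gas phase are -74.4 kcal/mol (the trifluoromethyl member) and -74.5 kcal/mol (the 4-chlorophenyl member), 0.1 kcal/mol from each other: no lower member is named.

In a conductor-like polarizable continuum model of acetonitrile, -73.3 kcal/mol is computed as the reaction energy of the trifluoromethyl member, -74.4 kcal/mol as that of the 4-chlorophenyl member: the 4-chlorophenyl member is lower in reaction energy by 1.1 kcal/mol.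

The 4-chlorophenyl member's reaction energy less the trifluoromethyl member's equals the energy of an exchange on paper, in which the 4-chlorophenyl member's reaction runs forwards and the trifluoromethyl member's backwards.

On going from the gas phase to the conductor-like model of acetonitrile the reaction energy of the trifluoromethyl member shifts by +1.1 kcal/mol, the one of the 4-chlorophenyl member by +0.1 kcal/mol; the difference was -0.1 kcal/mol and becomes -1.1 kcal/mol: a change of 1.0 kcal/mol.

For this class the count runs over 177 pairs, which draw on 135 reactions: a reaction energy shifts by 0.4 kcal/mol in the median, a difference by 0.3 kcal/mol (sizes only); eight in ten differences change by 0.7 kcal/mol at most; a lower member is named in the gas phase in 79 pairs; in the conductor-like model of acetonitrile that member stays lower in 67, gives way in none, and the call is too close in 12; the pairs counted for the class include this pair.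

Looking ahead to the next pair of this class, carry the difference in the gas phase over unchanged; eight times out of ten the difference in the conductor-like model of acetonitrile lies within 0.7 kcal/mol of that; the lower member stays the lower in 67 of 79 pairs that can be ranked; a difference changes by 0.3 kcal/mol in the median, a reaction energy on its own shifts by 0.4 kcal/mol: more, though not twice as much; what is measured is the change of medium, not the error of the continuum model.

For this pair the rule is off by 1.0 kcal/mol, a miss outside the 0.7 kcal/mol that covers eight pairs in ten; no ranking can be given in the gas phase; in the conductor-like model of acetonitrile the 4-chlorophenyl member is the lower.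

How often such an estimate holds was counted on some computed cases of the class; for further cases it may hold less often.

On the same geometries the more reliable ωB97M-V/def2-TZVP gives gas-phase reaction energies of -68.4 kcal/mol for the trifluoromethyl member and -68.4 kcal/mol for the 4-chlorophenyl member.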